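`c1cc([C@@H:7]2[CH:2]=[CH:3][CH2:9][N:5]=[N:4]2)co1`

Two bonds have to break in this step, C7-N4 and C9-N5. N4-N5 goes from a double bond to a triple bond, and these two nitrogen atoms leave as `N#N`. C7-C2 rises to a double bond, C3-C9 rises to a double bond, and C2-C3 drops to a single bond. The starting material `[CH:3]1=[CH:2][C@@H:7](c2ccoc2)[N:4]=[N:5][CH2:9]1` is a six-membered ring that carries a furan ring as its substituent. The carbon skeleton that remains is `[CH2:9]=[CH:3]/[CH:2]=[CH:7]\c1ccoc1`, with the furan ring still attached at C7. Every pair of atoms bonded in the products was already bonded in the reactant, and all six changes belong to the same step.

The saddle point of this step and the minima on both sides were optimised at B3LYP-D3(BJ)/def2-SVP in the gas phase. Each other level discussed here is a single point on those geometries. What does the level of the optimisation give for the barrier? What do the two single points give? And how far does each of them lie from the level of the optimisation? All of this concerns this one saddle point and nothing beyond it.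

For what comes next, the level is B3LYP-D3(BJ)/def2-SVP in the gas phase and the energies are given in electronic energy, unless something else is named; a barrier is counted from the reactant at its lowest located minimum. The climb from `C1=C[C@@H](c2ccoc2)N=NC1` to the saddle point comes out as an 8.5 kcal/mol barrier in electronic energy above the reactant at its lowest located minimum at B3LYP-D3(BJ)/def2-SVP in the gas phase. The next level in the sequence, a single point, yields a 7.8 kcal/mol barrier in electronic energy above the reactant at its lowest located minimum at B3LYP-D3(BJ)/6-31G(d)//B3LYP-D3(BJ)/def2-SVP in the gas phase. The third level, again a single point, arrives at a 7.2 kcal/mol barrier in electronic energy above the reactant at its lowest located minimum at B3LYP-D3(BJ)/def2-TZVP//B3LYP-D3(BJ)/def2-SVP in the gas phase.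

Now the two sides of the reaction, with the ring on one side and the open chain plus `N#N` on the other. The calculation places them apart by a reaction energy in electronic energy between the separate, relaxed molecules of the two sides at B3LYP-D3(BJ)/def2-SVP in the gas phase that comes to -36.5 kcal/mol. The second level in the sequence returns a reaction energy in electronic energy between the separate, relaxed molecules of the two sides at B3LYP-D3(BJ)/6-31G(d)//B3LYP-D3(BJ)/def2-SVP in the gas phase that comes to -35.0 kcal/mol. The third level returns a reaction energy in electronic energy between the separate, relaxed molecules of the two sides at B3LYP-D3(BJ)/def2-TZVP//B3LYP-D3(BJ)/def2-SVP in the gas phase that comes to -42.6 kcal/mol.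

That leaves the barrier once more, this time as a shift, taken level by level in the same sequence. How large is the step from the level of the optimisation to each single point? Set against B3LYP-D3(BJ)/def2-SVP, B3LYP-D3(BJ)/6-31G(d)//B3LYP-D3(BJ)/def2-SVP moves the barrier, counted from the reactant at its lowest located minimum, by 0.7 kcal/mol, which counts as about the same, both in electronic energy in the gas phase. For the remaining level, set against B3LYP-D3(BJ)/def2-SVP, B3LYP-D3(BJ)/def2-TZVP//B3LYP-D3(BJ)/def2-SVP lowers the barrier, counted from the reactant at its lowest located minimum, by 1.3 kcal/mol, both in electronic energy in the gas phase.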